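The groups on the reacting atoms can be read directly from the reaction as drawn, `C[N-:7][N+:9]#[C:6]C(F)(F)F.C1CC1[CH:8]=[CH2:2]>>C[N:7]1[N:9]=[C:6](C(F)(F)F)[C@@H:8](C2CC2)[CH2:2]1`. As drawn, from left to right, this step is a 1,3-dipolar cycloaddition of a nitrile imine to an alkene. In the nitrile imine, the chain of reacting atoms runs N7, N9, C6. N7 bears a methyl group and the formal negative charge. N9, in the middle of the chain, bears the formal positive charge and no substituent. C6 bears a trifluoromethyl group and is tied to N9 by a triple bond as drawn. The alkene carries a single substituent. C8 bears one hydrogen and a cyclopropyl group, whose three-membered ring stands directly on the double bond, while C2 is a methylene end with two hydrogens. Each end of the chain meets one end of the double bond. C6 meets the substituted carbon, and C6-C8 forms. N7 meets the methylene end, and N7-C2 forms. Two bonds form in this step, and none is drawn as breaking. C6-N9 drops to a double bond, and C8-C2 drops to a single bond. None of the bonds of the cyclopropyl ring or the trifluoromethyl group is among those that change. New in the product is a ring through N7, N9, C6, C8 and C2, neutral as drawn, with C6 still bearing the trifluoromethyl group and C8, now a stereocentre, the cyclopropyl group. Both barriers are electronic energies in the gas phase, counted from the separated molecules, on geometries from B3LYP-D3(BJ)/def2-SVP. Between M06-2X/def2-TZVP and ωB97M-V/def2-TZVP this step's barrier moves by -1.7 kcal/mol: from 9.4 kcal/mol to 7.7 kcal/mol. Among the 173 steps of its class computed alike the median move is -1.2 kcal/mol; between -1.7 kcal/mol and -0.7 kcal/mol lie eight of ten: this step lies at the lower edge of that span. Add the class's median to a barrier at M06-2X/def2-TZVP: in eight of ten or more of these steps the sum lay within 0.5 kcal/mol of the barrier at ωB97M-V/def2-TZVP; on a next step of the class allow for as much. For this step the sum is 8.2 kcal/mol and the barrier at ωB97M-V/def2-TZVP 7.7 kcal/mol: 0.5 kcal/mol apart, within the allowance.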